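Read as drawn, the azide `C=CC[N:3]=[N+:8]=[N-:7]` carries an allyl group on N3, with N8 in the middle of the chain and N7 at its free end. Along the chain, N3 bears a carbon, N8 stands between two nitrogens, and N7 bears no substituent at all. The alkene `C[C:4](C)=[CH:2][N+](=O)[O-]` has a nitro group and a hydrogen on C2, while C4 bears two methyl groups and no hydrogen.

Each end of the azide can meet either end of the alkene, and this gives the fork. One path, drawn as `C=CC[N:3]=[N+:8]=[N-:7].C[C:4](C)=[CH:2][N+](=O)[O-]>>C=CC[N:3]1[N:8]=[N:7][C@H:2]([N+](=O)[O-])[C:4]1(C)C`, forms N3-C4 and N7-C2; it is the path with the nitro-bearing carbon at terminal nitrogen. In its product N7 is bonded to C2, which keeps its nitro group and its hydrogen, and N3 is bonded to C4 with its two methyl groups. The rival path, with the nitro-bearing carbon at substituted nitrogen, forms N3-C2 and N7-C4 and leads to `C=CC[N:3]1[N:8]=[N:7][C:4](C)(C)[C@@H:2]1[N+](=O)[O-]`. Either way two bonds form and a five-membered ring closes. C4-C2 and N3-N8 each drop to a single bond in both products. Both products keep the allyl group on N3, its own double bond untouched.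

What should one expect from these drawings alone? The forecaster reasoned that the nitro group would pull electron density out of the alkene and make the remote carbon C4 the electrophilic site. It reasoned that C2 would take up negative charge, delocalized onto the nitro oxygens. The allyl group was thought to leave N3 the nucleophilic end of the azide and N7 the electrophilic end. The forecaster argued that the polarities would match for N3 on C4 and N7 on C2. The forecaster argued that N3 on C2 and N7 on C4 would be mismatched, and that this pairing should have the higher barrier. One counterweight was expected from the two methyl groups on C4, where bringing up the allyl-bearing N3 should cost something. The forecaster judged that the electronic matching would outweigh this penalty. The forecaster expected that the nitro-bearing carbon at terminal nitrogen path would have the lower barrier, and it guessed a size for the gap between the two.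

Here the level is ωB97M-V/def2-TZVP//B3LYP-D3(BJ)/def2-SVP in the gas phase, energies are told in electronic energy and a barrier is measured from the separated molecules, save where something else is named. On the ordering of the two paths, the blind forecast that the nitro-bearing carbon at terminal nitrogen path would have the lower barrier holds: the barrier in electronic energy above the separated molecules at ωB97M-V/def2-TZVP//B3LYP-D3(BJ)/def2-SVP in the gas phase on the nitro-bearing carbon at terminal nitrogen path, 17.6 kcal/mol, is lower than that on the nitro-bearing carbon at substituted nitrogen path, 21.6 kcal/mol. The blind forecast of 2.0 kcal/mol for the gap by which the nitro-bearing carbon at terminal nitrogen path would lie below the other, both barriers taken in electronic energy above the separated molecules at ωB97M-V/def2-TZVP//B3LYP-D3(BJ)/def2-SVP in the gas phase, came out 2.0 kcal/mol too small, which counts as a hit.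

Between the two saddle points, the barrier in electronic energy above the separated molecules at ωB97M-V/def2-TZVP//B3LYP-D3(BJ)/def2-SVP in the gas phase of the nitro-bearing carbon at substituted nitrogen path lies 4.0 kcal/mol above that of the nitro-bearing carbon at terminal nitrogen path. The nitro-bearing carbon at terminal nitrogen path is favoured over the nitro-bearing carbon at substituted nitrogen path, of the paths computed.

Attention now turns to the electronic structure of these two saddle points, and for that purpose by bond order is meant the Wiberg bond order in the IAO basis, by charge the IAO charge, at B3LYP-D3(BJ)/def2-SVP. The transition state is early in both paths. The two paths are about the same in the mean share of their change in bond order that the two forming bonds have made, the charge on N3 and the synchronicity, all at the transition state.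

The charges on the other reacting atoms remain to be read. At the free end of the azide chain, the charge on N7 at the transition state of the nitro-bearing carbon at substituted nitrogen path, -0.19 e, is more negative than that at the transition state of the nitro-bearing carbon at terminal nitrogen path, -0.15 e. The alkene carbons come next. Those of the one saddle point carry a charge of 0.10 e on C4 at the transition state of the nitro-bearing carbon at terminal nitrogen path and a charge of -0.15 e on C2. Those of its rival carry a charge of 0.05 e on C4 at the transition state of the nitro-bearing carbon at substituted nitrogen path and a charge of -0.08 e on C2.

At the far end of each path stands a ring, `C=CCN1N=N[C@H]([N+](=O)[O-])C1(C)C` on the one and `C=CCN1N=NC(C)(C)[C@@H]1[N+](=O)[O-]` on the other. For these two rings, the reaction energy in electronic energy between the separate, relaxed molecules of the two sides at ωB97M-V/def2-TZVP//B3LYP-D3(BJ)/def2-SVP in the gas phase on the nitro-bearing carbon at terminal nitrogen path, -30.0 kcal/mol, is higher than that on the nitro-bearing carbon at substituted nitrogen path, -34.9 kcal/mol.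

One last reading takes the barriers at the level of the geometries themselves. The barrier in electronic energy above the separated molecules at B3LYP-D3(BJ)/def2-SVP in the gas phase on the nitro-bearing carbon at substituted nitrogen path, 14.2 kcal/mol, is higher than that on the nitro-bearing carbon at terminal nitrogen path, 10.9 kcal/mol.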